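The reactant `O=C(C(F)(F)F)/[CH:9]=[CH:4]/[O:7][CH2:5][CH:6]=[CH2:3]` holds its reacting atoms in a chain of six, with a substituent at one end of that chain. At that end stands C9, doubly bonded to C4 and bonded to the carbonyl carbon of a trifluoroacetyl group. C4 carries one hydrogen and the ether oxygen O7. On its other side O7 is joined to the methylene carbon C5, C5 is joined to C6, and C6 is doubly bonded to the terminal methylene carbon C3. The trifluoroacetyl group therefore sits directly on C9, one of the two carbons that must find a new partner, while the other, C3, carries only hydrogens.

Setting the drawn product beside this reactant fixes what must change. C9-C3 forms and O7-C5 breaks. C4-O7 rises to a double bond, and C5-C6 rises to a double bond. C9-C4 drops to a single bond, and C6-C3 drops to a single bond. The trifluoroacetyl group stays attached to C9, which ends up as a stereocentre bearing a hydrogen, that group, the aldehyde carbon C4 and the allyl chain through C3.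

Two rival paths lead away from this one reactant, and the same bonds change on both. They go by the shape of the ring of six reacting atoms at the transition state: boat on one path and chair on the other, with the trifluoroacetyl carbonyl group s-cis to the C9-C4 bond on both. The boat path leads to `[CH2:5]=[CH:6][CH2:3][C@H:9]([CH:4]=[O:7])C(=O)C(F)(F)F` and the chair path to `[CH2:5]=[CH:6][CH2:3][C@@H:9]([CH:4]=[O:7])C(=O)C(F)(F)F`. The two drawn products are mirror images, but the configuration drawn at C9 is arbitrary: the reactant is achiral, and each path gives both enantiomers.

The forecaster reasoned that the partial bonds C9-C3 and O7-C5 would be staggered around the chair. The forecaster pictured the two allylic fragments of the boat lying over each other, with C4 and C6 eclipsed across the ring. The forecaster argued that the trifluoroacetyl group would press against the allyl fragment more in the boat than in the chair. The forecaster expected that the chair path would have the lower barrier. The forecaster judged that the group on C9 would somewhat enlarge the margin between the two paths.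

Barriers are counted from the reactant at its lowest located minimum; unless something else is named they are given in electronic energy, in the gas phase, at ωB97M-V/def2-TZVP//B3LYP-D3(BJ)/def2-SVP. On the order of the two paths, the blind forecast that the chair path would have the lower barrier holds: the barrier in electronic energy above the reactant at its lowest located minimum at ωB97M-V/def2-TZVP//B3LYP-D3(BJ)/def2-SVP in the gas phase on the boat path, 37.6 kcal/mol, is higher than that on the chair path, 34.2 kcal/mol. The blind forecast of 5.0 kcal/mol for the gap by which the chair path would lie below the other, both barriers taken in electronic energy above the reactant at its lowest located minimum at ωB97M-V/def2-TZVP//B3LYP-D3(BJ)/def2-SVP in the gas phase, came out 1.6 kcal/mol too large, which counts as a hit.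

The chair path is favoured over the boat path, of the paths computed. In the calculation, the barrier in electronic energy above the reactant at its lowest located minimum at ωB97M-V/def2-TZVP//B3LYP-D3(BJ)/def2-SVP in the gas phase of the boat path lies 3.4 kcal/mol above that of the chair path.

What sets the two transition states apart can be asked bond by bond. By bond order is meant the Wiberg bond order in the IAO basis, at B3LYP-D3(BJ)/def2-SVP. For the position of the saddle points along the reaction, the transition state is central in both paths. Set side by side, the two paths are about the same in the mean share of their change in bond order that the two forming and breaking bonds have made, the share of its change in bond order that C9-C3 has made and the synchronicity, all at the transition state.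

The remaining bond to compare between the paths is O7-C5, the one that breaks. The share of its change in bond order that O7-C5 has made at the chair transition state, 59%, is smaller than that at the boat transition state, 65%.

Within each transition state, the forming bond C9-C3 and the breaking bond O7-C5 can also be set against each other. O7-C5 is further along than C9-C3 at the chair transition state, and at the boat transition state, O7-C5 is further along than C9-C3.

The two product sides can be compared as well. The reaction energy in electronic energy between the separate, relaxed molecules of the two sides at ωB97M-V/def2-TZVP//B3LYP-D3(BJ)/def2-SVP in the gas phase on the chair path, -8.0 kcal/mol, and that on the boat path, -8.0 kcal/mol, are about the same.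

One further comparison of the barriers comes from the method that supplied the geometries. The barrier in electronic energy above the reactant at its lowest located minimum at B3LYP-D3(BJ)/def2-SVP in the gas phase on the chair path, 28.8 kcal/mol, is lower than that on the boat path, 31.1 kcal/mol.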